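The question is which bonds change between which atoms in the step `C/[N:1]=[CH:4]\C.C/[N:2]=[CH:5]/N>>C[N:1]1[C@@H:4](C)[N:2](C)[C@H:5]1N`, what barrier two calculations on one set of geometries give it, and what to allow for on a next step of its class.

The imine carries a methyl group on N1, and C4, at the other end of its double bond, carries a methyl group and a hydrogen. The formamidine carries a methyl group on N2, and C5, at the other end of its double bond, carries an amino group and a hydrogen. As drawn, the two methyl groups of the imine stand cis across the double bond, and the methyl group and the amino group of the formamidine stand trans across theirs. Both molecules are neutral, and neither bears a formal charge. The steps of its class are taken from two public data sets and computed anew: those in which the same pattern of bonds between the same elements forms, breaks and changes in order.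

The nitrogen of each molecule meets the carbon of the other. C5-N1 forms as a new bond, joining the formamidine carbon to the imine nitrogen. N2-C4 forms as a new bond, joining the formamidine nitrogen to the imine carbon. In the same step C5-N2 drops to a single bond and C4-N1 drops to a single bond. Two bonds form and none breaks. The amino group on C5 keeps the bonds it has, and each methyl group and each hydrogen stays on its atom. At the saddle point the reacting atoms N1, C4, N2 and C5 form a ring of four atoms.

The product holds a four-membered ring of alternating nitrogen and carbon atoms. Each ring nitrogen now bears two ring carbons and its methyl group. C4 bears two ring nitrogens, a methyl group and a hydrogen; C5 bears two ring nitrogens, an amino group and a hydrogen. C4 and C5 are stereocentres, each drawn with a defined configuration.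

The geometries come from B3LYP-D3(BJ)/def2-SVP; the barriers, electronic energies in the gas phase, count from the separated molecules. The barrier of this step: 51.6 kcal/mol at M06-2X/def2-TZVP; 50.6 kcal/mol at ωB97M-V/def2-TZVP; the move, -1.0 kcal/mol. In its class, 31 steps computed alike, the same change comes to -1.2 kcal/mol in the median and to between -1.6 kcal/mol and -0.9 kcal/mol in eight of ten: this step lies inside that span. Add the class's median to a barrier at M06-2X/def2-TZVP: in eight of ten or more of these steps the sum lay within 0.4 kcal/mol of the barrier at ωB97M-V/def2-TZVP; on a next step of the class allow for as much. On this step itself 51.6 kcal/mol with the median added gives 50.4 kcal/mol, 0.2 kcal/mol from the 50.6 kcal/mol at ωB97M-V/def2-TZVP: within that allowance; taken as it is, the barrier at M06-2X/def2-TZVP misses that at ωB97M-V/def2-TZVP by 1.0 kcal/mol; this step is itself among the 31 steps counted.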